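`N#Cc1cccc(-[n:2]2[n:8][n:1][c:4](-c3ccccc3)[n:5]2)c1`

The bonds to break are C4-N1 and N2-N8, with none to make between atoms that start apart, in the reaction `N#Cc1cccc(-[n:2]2[n:8][n:1][c:4](-c3ccccc3)[n:5]2)c1>>N#Cc1cccc([N-:2][N+:5]#[C:4]c2ccccc2)c1.[N:8]#[N:1]`. As drawn, from left to right, this step is a loss of dinitrogen from a 2-substituted tetrazole to a nitrile imine. The reactant `N#Cc1cccc(-[n:2]2[n:8][n:1][c:4](-c3ccccc3)[n:5]2)c1` holds a ring of five atoms, four nitrogens and one carbon, joined in the sequence N2, N8, N1, C4, N5 and back to N2. Two of these atoms carry a substituent. N2 bears a benzene ring with a cyano group meta to N2, and C4 bears an unsubstituted phenyl group, while N8, N1 and N5 carry none. The two bonds to break lie on either side of the adjacent pair N8 and N1, and cutting both opens the ring and releases that pair as one molecule. This molecule is the product `[N:8]#[N:1]`, in which N8-N1 is drawn as a triple bond. The other three ring atoms make up the open chain of the product `N#Cc1cccc([N-:2][N+:5]#[C:4]c2ccccc2)c1`, which runs from N2 through N5 to C4. In this chain C4-N5 is drawn as a triple bond, and C4 stands at one end, bonded to the phenyl group. The cyano-bearing benzene ring stands on N2 at the other end. The reactant is drawn with no formal charges. In the chain, N2 carries a formal negative charge and N5 a formal positive charge. Barriers are told in electronic energy, at B3LYP-D3(BJ)/def2-SVP; no structure was relaxed in a solvent model: each such model acts on the gas-phase geometries as they are; barriers are heights above the reactant at its lowest located minimum. In a conductor-like polarizable continuum model of acetonitrile this step's barrier is 38.3 kcal/mol; in the SMD (solvation model based on density) continuum model of acetonitrile it is 39.5 kcal/mol; that makes a shift of +1.2 kcal/mol. Among the steps counted for the class, 274 in all, the barrier shifts by a median of +1.1 kcal/mol, in eight of ten steps by +0.7 kcal/mol to +1.3 kcal/mol; this step belongs to those counted and lies within that span. Should a further step of the class come up, the estimate of the barrier in the SMD model of acetonitrile is the value in the conductor-like model of acetonitrile plus 1.1 kcal/mol; the margin that goes with the estimate is 0.4 kcal/mol, the farthest that the span runs from its median; the margin tells how well the one model's barrier can stand in for the other's, nothing on either model's accuracy. Carried out on this step, the rule gives 38.3 kcal/mol plus 1.1 kcal/mol, that is 39.4 kcal/mol, while the SMD model of acetonitrile gives 39.5 kcal/mol; the gap, 0.1 kcal/mol, lies inside the margin; had nothing been added, 1.2 kcal/mol would lie between the two.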